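`C[CH2:8][CH:1](C)[NH:4][N:6]=O`

On the reacting carbon C1 sit a methyl group, one hydrogen, the nitrogen N4 and the methylene end C8 of an ethyl group. Next to C1, N4 carries one hydrogen and a nitroso group, whose nitrogen is N6 and whose oxygen is double-bonded to N6. Drawn with labels, the step is `C[CH2:8][CH:1](C)[NH:4][N:6]=O>>[H]/[N:4]=[CH:1]/C.C[CH2:8][N:6]=O`. This step is classed by the bonds that change in it: a carbon-nitrogen bond forms, a carbon-carbon bond breaks, a nitrogen-nitrogen bond breaks and a carbon-nitrogen single bond becomes a double bond; the other members are steps that start from one molecule, taken from a public data set and computed anew, that share this pattern. Membership goes by the changing bonds and by which of them share an atom, not by what else the molecule bears; the largest member has 9 non-hydrogen atoms.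

The reactant `C[CH2:8][CH:1](C)[NH:4][N:6]=O` is one open-chain molecule with no formal charge on any atom: a branched four-carbon group and a nitroso group, both on N4. Four atoms carry the change, and they run along one line of bonds from C8 through C1 and N4 to N6. The two ends of that line, C8 and N6, have no bond between them in the reactant, and they are the atoms that join. At the saddle point these four reacting atoms form a ring. C1-C8 breaks and N4-N6 breaks, which splits the one molecule into two. One product, `[H]/[N:4]=[CH:1]/C`, holds the new double bond between C1 and N4: C1 now bears a methyl group and one hydrogen, and N4 bears one hydrogen. The other product, `C[CH2:8][N:6]=O`, holds the new bond C8-N6: N6 now bears the ethyl group and the oxygen.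

In this class one molecule passes through the saddle point; its barriers here are measured from the minimum at the reactant end of the path, at B3LYP-D3(BJ)/def2-SVP, on that level's own geometries and harmonic frequencies, the gas ideal at 1 atm, 298.15 K. Zero-point energy, thermal enthalpy and entropy all change on the way up; the first two changes, and minus the temperature times the third, make the electronic barrier a free energy of activation. A correction of -3.5 kcal/mol leads from this step's barrier of 72.7 kcal/mol in electronic energy to 69.2 kcal/mol in free energy. Among 55 steps of this class the correction runs from -4.3 kcal/mol to -1.0 kcal/mol in four cases of five, with -2.7 kcal/mol as its median; the step told here lies inside that range. To estimate a further step of this class, take 2.7 kcal/mol off its electronic barrier and expect to be within 1.7 kcal/mol, as for at least four in five counted steps. Here: 72.7 kcal/mol less 2.7 kcal/mol leaves 70.0 kcal/mol, against 69.2 kcal/mol computed: 0.8 kcal/mol apart, inside the margin.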